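The question is what happens in `C[C:5](C)=[CH2:4].CO[NH:3][CH3:9]>>CO[N:3]=[CH2:9].C[CH:5](C)[CH3:4]`, what the transition state looks like and how high the barrier stands.

From the structures alone the forecaster reasoned that H3 on N3 would be protic and that H9 on C9 would be hydridic. It thought that C5 would best support positive character and that C4 would be the open terminal carbon. The forecaster mistook this for a match that should lower the barrier below that of a purely homolytic process; the polarities are in fact mismatched, since C5 receives the protic H3 and not the hydridic H9. The forecaster argued that a cyclic double transfer of this kind would still demand a lot of reorganisation. The forecaster judged from this balance what the barrier should be. For the geometry the forecaster expected the hydride-like transfer of H9 to run somewhat ahead of the proton-like transfer of H3. It reasoned that the bond from C9 to H9 would be the harder one to break and that its cleavage would drive the build-up of the carbon-nitrogen double bond. The forecaster expected H9-C9 to be clearly stretched at the transition state. C5-H3 should still be fairly long, since the proton transfer to the tertiary carbon should trail. The forecaster reasoned that the energy released would pull the transition state early and that the intrinsic barrier would push it toward the middle. It concluded that the transition state would be central.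

Now the calculation, which starts from the same two molecules: partner A is `[CH3:9][NH:3]OC`, which bears H3, N3, H9 and C9, and partner B is `[CH2:4]=[C:5](C)C`, which bears C4 and C5. In the drawn structures H3 sits on N3 and H9 on C9, while C4 and C5 are joined by the double bond. Two bonds form, C4-H9 and C5-H3, and two break, H9-C9 and H3-N3; C9-N3 rises to a double bond and C5-C4 drops to a single bond. The six atoms H3, N3, C9, H9, C4 and C5 make up the ring of the transition state. The path has a single stage.

Take the bond that H9 leaves: the computed path has an H9-C9 distance of 1.11 Å at the reactant end of the path and an H9-C9 distance of 1.31 Å at the transition state. The forecast of 1.38 Å for H9-C9 is 0.07 Å longer than the calculated value and counts as a hit. Take next the bond that H3 forms on C5: here the computed path has a C5-H3 distance of 1.10 Å at the product end of the path and a C5-H3 distance of 1.34 Å at the transition state. The forecast of 1.50 Å for C5-H3 is 0.16 Å longer than the calculated value. For the two remaining bonds to hydrogen, the optimised structure has an H3-N3 distance of 1.32 Å and a C4-H9 distance of 1.44 Å. C4-H9 at the transition state, 1.44 Å, is longer than C5-H3, 1.34 Å, and C5-H3 at the transition state, 1.34 Å, and H9-C9, 1.31 Å, are about the same.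

Charges are IAO charges and bond orders are Wiberg bond orders in the IAO basis, at B3LYP-D3(BJ)/def2-SVP. For the two bonds being given up, the bond order of H9-C9 at the transition state, 0.54, is larger than that of H3-N3, 0.46. For the two bonds being made, the bond order of C4-H9 at the transition state, 0.42, and that of C5-H3, 0.45, are about the same. The heavy-atom framework of the ring shows C9-N3 with a bond order of 1.30 at the transition state and C5-C4 with a bond order of 1.31.

How far have the four bonds to hydrogen come? H9-C9 stands at 43% of its change in bond order, and H3-N3 stands at 49% of its change in bond order. C4-H9 stands at 43% of its change in bond order, and C5-H3 stands at 48% of its change in bond order. At the transition state, C5-H3 and C4-H9 are about equally far along, and along the path C5-H3 and C4-H9 change together. The forecast that the transfer of H9 would run somewhat ahead of that of H3 does not hold. On average the four forming and breaking bonds stand at 46% of their change in bond order at the transition state. The blind forecast that the transition state would be central holds: this is a central transition state.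

The frontier orbitals of the separate molecules come next. Partner A has the HOMO of partner A at -6.4 eV at B3LYP-D3(BJ)/def2-SVP and the LUMO of partner A at 1.6 eV at B3LYP-D3(BJ)/def2-SVP. Partner B has the HOMO of partner B at -6.7 eV at B3LYP-D3(BJ)/def2-SVP and the LUMO of partner B at 0.5 eV at B3LYP-D3(BJ)/def2-SVP. Across the two molecules, the gap from the HOMO of partner B to the LUMO of partner A at B3LYP-D3(BJ)/def2-SVP, 8.3 eV, is larger than the gap from the HOMO of partner A to the LUMO of partner B at B3LYP-D3(BJ)/def2-SVP, 6.9 eV.

What remains is the energy of the step. What follows is electronic energy at ωB97M-V/def2-TZVP on geometries from B3LYP-D3(BJ)/def2-SVP in the gas phase wherever nothing else is named, with each barrier counted from the separated molecules. Of the two partners, the electronic distortion energy of partner B at B3LYP-D3(BJ)/def2-SVP in the gas phase, 17.9 kcal/mol, is smaller than that of partner A, 48.1 kcal/mol. Set against these stands an electronic interaction energy of -32.3 kcal/mol between the two distorted partners at the transition state at B3LYP-D3(BJ)/def2-SVP in the gas phase. The 48.1 kcal/mol of electronic energy to distort partner A, the 17.9 kcal/mol of electronic energy to distort partner B and the electronic interaction energy of -32.3 kcal/mol between them add up to the barrier of 33.7 kcal/mol in electronic energy above the separated molecules at B3LYP-D3(BJ)/def2-SVP in the gas phase. Across the whole step the calculation has a reaction energy of -11.2 kcal/mol in electronic energy between the separate, relaxed molecules of the two sides at ωB97M-V/def2-TZVP//B3LYP-D3(BJ)/def2-SVP in the gas phase. The answer to the question of height comes out as a 43.8 kcal/mol barrier in electronic energy above the separated molecules at ωB97M-V/def2-TZVP//B3LYP-D3(BJ)/def2-SVP in the gas phase. The blind forecast of 38.0 kcal/mol for the barrier in electronic energy above the separated molecules at ωB97M-V/def2-TZVP//B3LYP-D3(BJ)/def2-SVP in the gas phase lies 5.8 kcal/mol under the calculated value.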